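Two bonds have to be made in `F[C:8][Cl:7].C[SiH:2](C)C1CCCC1>>C[Si:2](C)(C1CCCC1)[C@H:8](F)[Cl:7]`, C8-Si2 and C8-H2, and one has to be broken, Si2-H2. As drawn, from left to right, this step is an insertion of a singlet carbene into the Si-H bond of a hydrosilane. Partner A is `F[C:8][Cl:7]`, which bears Cl7 and C8, and partner B is `C[SiH:2](C)C1CCCC1`, which bears Si2 and H2. As drawn, C8 carries fluorine and Cl7, while Si2 carries two methyl groups, a cyclopentyl group and H2. The product has fluorine, Cl7, Si2 and H2 all on C8, so this one carbon receives both new bonds and H2 passes from silicon to carbon. The groups on silicon stay where they are.

The drawing leaves several things open. Do the two new bonds at C8 arise in one stage, or does an intermediate lie between them? How long are the three bonds at the transition state, and how far has each come? Does that point lie nearer the reactants or the product? Which partner gives up electrons?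

On the first question, the path runs in one stage, and along the path C8-H2 and C8-Si2 change together. The optimised saddle point has lengths of 2.35 Å for C8-Si2 and 1.65 Å for C8-H2 and 1.56 Å for Si2-H2 at the transition state. For comparison, the ends of the path have Si2-H2 measuring 1.50 Å at the reactant end of the path, with C8-Si2 measuring 1.92 Å at the product end of the path and C8-H2 measuring 1.10 Å.

Lengths alone leave the progress of each bond open, and here the electronic structure comes in. The bond orders are of Wiberg's kind, in the IAO basis and the charges are IAO charges, at B3LYP-D3(BJ)/def2-SVP. Pair by pair, C8-H2 and Si2-H2 are about equally far along at the transition state, and Si2-H2 and C8-Si2 are about equally far along at the transition state. Where does this place the saddle point on the whole path? The three forming and breaking bonds have made 37% of their change in bond order on average at the transition state, and this is an early transition state.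

Now the direction of electron flow between the partners. Partner B has given up 0.26 e of charge at the transition state, and partner A has taken up 0.26 e of charge at the transition state. On the carbon itself, the calculation sets a charge of 0.10 e on C8 at the reactant end of the path beside a charge of 0.00 e on C8 at the transition state.

Which motion carries the structure across the saddle point? The computed structure has a single imaginary frequency of 265i cm-1, and C8-H2 makes up 59% of the stretching of the three forming and breaking bonds in the imaginary mode.

That leaves the energies. What follows is free energy (low modes after Grimme, 1 atm) at ωB97M-V/def2-TZVP on geometries from B3LYP-D3(BJ)/def2-SVP in the gas phase, with each barrier counted from the complex of the two partners, wherever nothing else is named. What does it cost to bend each partner into shape? The electronic distortion energy of partner A at B3LYP-D3(BJ)/def2-SVP in the gas phase, 0.9 kcal/mol, is smaller than that of partner B, 4.4 kcal/mol. Once bent, the two partners meet with an electronic interaction energy of -4.0 kcal/mol between the two distorted partners at the transition state at B3LYP-D3(BJ)/def2-SVP in the gas phase.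

How high is the climb? The calculation finds an 8.3 kcal/mol barrier above the complex of the two partners, in free energy (low modes after Grimme, 1 atm) at ωB97M-V/def2-TZVP//B3LYP-D3(BJ)/def2-SVP in the gas phase. And where does the step end? Its balance comes out as a reaction energy that comes to -64.1 kcal/mol between the minima at the two ends of the path, in free energy (low modes after Grimme, 1 atm) at ωB97M-V/def2-TZVP//B3LYP-D3(BJ)/def2-SVP in the gas phase.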